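Take this step with me, and read it from what sits at the reacting atoms: `C[C:7](C[C@:6](C)(O)[CH:4]=O)=[O:5]>>C[C@@:7]1([O:5][CH:4]=O)C[C@:6]1(C)O`. The bonds that change in this step: a carbon-carbon bond forms, a carbon-oxygen bond forms, a carbon-carbon bond breaks and a carbon-oxygen double bond becomes a single bond; the members of its class, steps that start from one molecule, drawn from two public data sets and recomputed here, share this pattern. The sorting looks at the changing bonds and at which of them share an atom, at nothing beyond in the molecule; the members hold up to 10 non-hydrogen atoms.

What do you see on the left? You see one open-chain molecule with two carbonyl groups. C7 is a ketone carbon: it carries a methyl group and the double bond to O5, and a methylene group links it to C6. What sits on C6? A methyl group, a hydroxyl group, that methylene group and C4, so C6 has four non-hydrogen neighbours. C4 is an aldehyde carbon, with one hydrogen and a double bond to an oxygen that bears no label.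

Which bonds change? C6-C7 forms, between the carbon with the hydroxyl group and the ketone carbon. C4-O5 forms, joining the aldehyde carbon to the ketone oxygen. C6-C4 breaks, and C7-O5 drops to a single bond. What shape do these bonds trace at the saddle point? There the reacting atoms C6, C7, O5 and C4 form a ring of four atoms.

What is new in the product? A three-membered carbon ring closes through C6, C7 and the methylene carbon. C7 now bears a formate ester group through O5, and C4 is the carbon of that formate.

The geometries come from B3LYP-D3(BJ)/def2-SVP; the barriers, electronic energies in the gas phase, count from the minimum at the reactant end of the path. From M06-2X/def2-TZVP to ωB97M-V/def2-TZVP this step's barrier goes from 68.7 kcal/mol to 70.3 kcal/mol: by +1.6 kcal/mol. Of its class 119 steps are computed alike: for them that move has a median of +0.6 kcal/mol, and eight of ten lie between -1.3 kcal/mol and +2.0 kcal/mol: this step lies inside that span. The class moves by +0.6 kcal/mol in the median, by less than its allowance; on a single step the median may help or not; for a next step of this class computed alike, add the class's median to its barrier at M06-2X/def2-TZVP and allow 1.9 kcal/mol either way for the barrier at ωB97M-V/def2-TZVP: the sum lay that near in eight of ten or more of the steps counted. This step's own two misses: 1.6 kcal/mol with nothing added, 1.0 kcal/mol with the median added (69.3 kcal/mol against 70.3 kcal/mol); the second is within the allowance. This step is one of the 119 steps counted.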